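In `CO[B:5](OC)[CH2:3]/[CH:6]=[CH:7]/c1cc(F)cc(F)c1>>CO[B:5](OC)[C@@H:7](c1cc(F)cc(F)c1)[CH:6]=[CH2:3]`, the bond to be made is B5-C7 and the bond to be broken is B5-C3. The step drawn here, read from left to right, is a 1,3-borotropic shift of an allylboron compound.

The starting material, `CO[B:5]([CH2:3]/[CH:6]=[CH:7]/c1cc(F)cc(F)c1)OC`, has boron at one end of a three-carbon chain and an aromatic ring at the other. B5 carries two methoxy groups, each joined through its oxygen, and its third bond goes to C3, a methylene carbon. C3 is joined by a single bond to C6, and C6 is joined by a double bond to C7, drawn trans. C6 and C7 each carry one hydrogen. C7 also carries the aromatic ring, a phenyl ring with fluorine at both positions meta to C7. The two fluorines and the two methoxy groups keep all their bonds in this step.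

B5-C7 forms and B5-C3 breaks. In the same step, C6-C7 drops to a single bond and C3-C6 rises to a double bond. B5 has three bonds on both sides of the arrow, two to oxygen and one to carbon.

The product is `[CH2:3]=[CH:6][C@@H:7]([B:5](OC)OC)c1cc(F)cc(F)c1`. New in it are the boron-carbon bond at C7 and a vinyl group, in which C3 is a methylene end double-bonded to C6. C7 now bears B5, the aromatic ring, C6 and one hydrogen. These are four different groups, so C7 is a stereocentre, drawn as a single enantiomer. The starting material has no stereocentre.

Barriers from the reactant at its lowest located minimum, in electronic energy, in the gas phase, on geometries optimised at B3LYP-D3(BJ)/def2-SVP. At B3LYP-D3(BJ)/def2-SVP this step's barrier is 43.0 kcal/mol, at B3LYP-D3(BJ)/def2-TZVP 45.1 kcal/mol: a move by +2.1 kcal/mol. The 49 steps of its class computed alike show +2.2 kcal/mol in the median for that change, eight of ten between +1.6 kcal/mol and +2.6 kcal/mol: this step lies inside that span. What to allow for on a next step of this class computed alike: 0.6 kcal/mol around the barrier at B3LYP-D3(BJ)/def2-SVP with the class's median added, as in eight of ten or more of these steps. For this step too the sum came within the allowance: 45.2 kcal/mol, 0.1 kcal/mol from its barrier at B3LYP-D3(BJ)/def2-TZVP; with nothing added the two barriers lie 2.1 kcal/mol apart; this step is one of the 49 steps counted.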